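`C[C:2]#[N+:5][CH2-:7].CS[C:4]#[CH:8]>>CS[C:4]1=[CH:8][C:2](C)=[N:5][CH2:7]1`

`C[C:2]#[N+:5][CH2-:7].CCO[C:4]#[CH:8]>>CCO[C:4]1=[CH:8][C:2](C)=[N:5][CH2:7]1`

Read from left to right, both reactions drawn here are of one class: each is a 1,3-dipolar cycloaddition of a nitrile ylide to an alkyne.

One change separates the two: the group on C4 of the alkyne is a methylthio group in the methylthio member, bound through sulfur, and an ethoxy group in the ethoxy member, bound through oxygen. C4 gains a bond in the reaction, so the varied group sits directly on a reacting atom. Both members share the same nitrile ylide, the chain C2, N5, C7, with a methyl group on C2, a formal positive charge on N5 and a formal negative charge on the methylene carbon C7. The alkyne is terminal: C8 carries a hydrogen. Two bonds form, C2-C8 and C7-C4, and none is drawn as breaking. C8-C4, triple in the alkyne, is a double bond in the product, and so is C2-N5, drawn triple in the nitrile ylide. Each product is a five-membered ring with one nitrogen and two double bonds. The methyl group remains on C2, and the varied group remains on C4.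

Electronic energy and the gas phase apply to every barrier here; the zero of both barriers is the separated molecules; no lower barrier is named where the two lie within 1.0 kcal/mol; the geometries come from B3LYP-D3(BJ)/def2-SVP for both levels.

At M06-2X/def2-TZVP, the methylthio member has a barrier of 4.9 kcal/mol and the ethoxy member one of 8.7 kcal/mol: the two lie 3.8 kcal/mol apart, and the methylthio member has the lower barrier.

The methylthio member's barrier stands at 4.8 kcal/mol and the ethoxy member's at 8.2 kcal/mol at ωB97M-V/def2-TZVP: the two lie 3.4 kcal/mol apart, and the methylthio member has the lower barrier.

The methylthio member's barrier moves by -0.1 kcal/mol from M06-2X/def2-TZVP to ωB97M-V/def2-TZVP, the ethoxy member's by -0.5 kcal/mol; with its sign, as the ethoxy member's barrier less the methylthio member's, the gap reads +3.8 kcal/mol and then +3.4 kcal/mol: a move of 0.4 kcal/mol.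

Taking the counted pairs of the class together, 327 pairs of 302 reactions, the same change of level moves a barrier by 0.4 kcal/mol in the median and a pair's gap by 0.2 kcal/mol, sizes without sign; eight of ten gaps move by 0.3 kcal/mol or less; where the gap is called at M06-2X/def2-TZVP, in 203 pairs, the order holds at ωB97M-V/def2-TZVP in 195, turns in none and is too close to call in 8; this pair is one of those counted.

Where a further pair of the class comes in, the gap at ωB97M-V/def2-TZVP is estimated as the gap at M06-2X/def2-TZVP, plus or minus 0.3 kcal/mol in eight cases of ten; against a gap's 0.2 kcal/mol, a barrier's own median move is 0.4 kcal/mol: twice as much or more; how true either level is lies outside these numbers.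

Worked on this pair: a move of 0.4 kcal/mol, beyond the allowance of 0.3 kcal/mol; and the order stands: the lower barrier is the methylthio member's at M06-2X/def2-TZVP and at ωB97M-V/def2-TZVP.

How often such an estimate holds was counted on some computed cases of the class; for further cases it may hold less often.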